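Note to self, the bonds to make and break in `Clc1cccc(N2[CH2:4][CH:7]=[CH:8][CH2:9]2)c1>>Clc1cccc(-n2[cH:4][cH:7][cH:8][cH:9]2)c1.[H][H]`: H4-H9 forms, while H4-C4 and C9-H9 break. That is one new bond and two lost ones, and the two hydrogens come off different ring carbons, C4 and C9, each of which is bonded to the ring nitrogen. The step drawn here, read from left to right, is a loss of dihydrogen from a five-membered ring (a 1,4-elimination across the ring). Going round the ring as drawn: the nitrogen, C4, C7, C8, C9 and back to the nitrogen, five atoms. The reactant has its one ring double bond at C7-C8 and two methylene carbons at C4 and C9. In the product the ring is a pyrrole, and its nitrogen keeps the chlorophenyl group, which has no bond changing in this step. C7-C8 drops to a single bond. C4-C7 rises to a double bond, and C8-C9 rises to a double bond.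

The saddle point and the minima on both sides were optimised at B3LYP-D3(BJ)/def2-SVP in gas phase, and every other level here is a single point on those structures. Open questions for these notes: how high does the saddle point stand at that level, what do the other levels give for the same saddle point, and what does the reaction energy come to at each of them? And how far does each barrier lie from the one at the level of the geometry?

Convention for everything below: unless the sentence names something else, read every energy as electronic energy at B3LYP-D3(BJ)/def2-SVP in the gas phase and every barrier as measured from the reactant at its lowest located minimum. The saddle point comes out with a 54.9 kcal/mol barrier above the reactant at its lowest located minimum, in electronic energy at B3LYP-D3(BJ)/def2-SVP in the gas phase. The next single point keeps the basis set, swaps the functional and gives a 54.5 kcal/mol barrier above the reactant at its lowest located minimum, in electronic energy at PBE0-D3(BJ)/def2-SVP//B3LYP-D3(BJ)/def2-SVP in the gas phase. Three further single points use one other functional with three different basis sets. The first of the three carries a 58.6 kcal/mol barrier above the reactant at its lowest located minimum, in electronic energy at M06-2X/6-31G(d)//B3LYP-D3(BJ)/def2-SVP in the gas phase. The second has a 57.4 kcal/mol barrier above the reactant at its lowest located minimum, in electronic energy at M06-2X/6-311+G(d,p)//B3LYP-D3(BJ)/def2-SVP in the gas phase. The third comes with a 57.5 kcal/mol barrier above the reactant at its lowest located minimum, in electronic energy at M06-2X/def2-TZVP//B3LYP-D3(BJ)/def2-SVP in the gas phase.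

Now the other end of the path, with the chlorophenyl pyrrole and dihydrogen as separate molecules. The level of the geometry has a reaction energy that comes to 11.7 kcal/mol between the separate, relaxed molecules of the two sides, in electronic energy at B3LYP-D3(BJ)/def2-SVP in the gas phase. The single point on the same basis set gives a reaction energy that comes to 15.4 kcal/mol between the separate, relaxed molecules of the two sides, in electronic energy at PBE0-D3(BJ)/def2-SVP//B3LYP-D3(BJ)/def2-SVP in the gas phase. Then comes a reaction energy that comes to 13.3 kcal/mol between the separate, relaxed molecules of the two sides, in electronic energy at M06-2X/6-31G(d)//B3LYP-D3(BJ)/def2-SVP in the gas phase. After it stands a reaction energy that comes to 11.5 kcal/mol between the separate, relaxed molecules of the two sides, in electronic energy at M06-2X/6-311+G(d,p)//B3LYP-D3(BJ)/def2-SVP in the gas phase. The last of the series is a reaction energy that comes to 10.5 kcal/mol between the separate, relaxed molecules of the two sides, in electronic energy at M06-2X/def2-TZVP//B3LYP-D3(BJ)/def2-SVP in the gas phase.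

Back to the barrier, for the shifts against the level of the geometry, in the same order of levels. For the single point on the same basis set, set against B3LYP-D3(BJ)/def2-SVP, PBE0-D3(BJ)/def2-SVP//B3LYP-D3(BJ)/def2-SVP moves the barrier, counted from the reactant at its lowest located minimum, by 0.4 kcal/mol: the two values count as about the same; both barriers are in electronic energy in the gas phase. Among the other three, set against B3LYP-D3(BJ)/def2-SVP, M06-2X/6-31G(d)//B3LYP-D3(BJ)/def2-SVP raises the barrier, counted from the reactant at its lowest located minimum, by 3.7 kcal/mol; both barriers are in electronic energy in the gas phase. Next in that order, set against B3LYP-D3(BJ)/def2-SVP, M06-2X/6-311+G(d,p)//B3LYP-D3(BJ)/def2-SVP raises the barrier, counted from the reactant at its lowest located minimum, by 2.5 kcal/mol; both barriers are in electronic energy in the gas phase. And for the last of the three, set against B3LYP-D3(BJ)/def2-SVP, M06-2X/def2-TZVP//B3LYP-D3(BJ)/def2-SVP raises the barrier, counted from the reactant at its lowest located minimum, by 2.6 kcal/mol; both barriers are in electronic energy in the gas phase.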